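In `FC(F)(F)[S@@:7](=[O:4])[S:2][CH:6]1CCCC1` the sulfur S7 carries a trifluoromethyl group and the oxygen O4, and it is joined to a second sulfur, S2. S2 stands on C6, a carbon of a ring of five carbons, and C6 carries the hydrogen H6. The chain O4, S7, S2, C6, H6 thus has the oxygen at one end and the hydrogen at the other.

The reaction as drawn is `FC(F)(F)[S@@:7](=[O:4])[S:2][CH:6]1CCCC1>>FC(F)(F)[S:7][OH:4].C1CC[C:6](=[S:2])C1`.

The step drawn here, read from left to right, is a syn elimination of a thiosulfinate over five centres, giving a thiocarbonyl compound and a sulfenic acid.

Which bonds change? The H6-O4 bond forms, the H6-C6 bond breaks and the S2-S7 bond breaks. C6-S2 rises to a double bond, and S7-O4 drops to a single bond. At the saddle point the reacting atoms form a ring of five atoms.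

Where do the structures come from? The saddle point and the minima on both sides were optimised at B3LYP-D3(BJ)/def2-SVP, and each other level enters as a single point on those geometries. The setting, unless another is named: electronic energy, B3LYP-D3(BJ)/def2-SVP, the gas phase, with a barrier measured from the reactant at its lowest located minimum.

How high is the barrier at the level of the geometries themselves? This step has a 15.0 kcal/mol barrier at B3LYP-D3(BJ)/def2-SVP in the gas phase, in electronic energy, above the reactant at its lowest located minimum.

What do the single points make of the same saddle point? The first of them assigns the step a 24.2 kcal/mol barrier at PBE0-D3(BJ)/def2-TZVP//B3LYP-D3(BJ)/def2-SVP in the gas phase, in electronic energy, above the reactant at its lowest located minimum. The second assigns it an 18.4 kcal/mol barrier at ωB97X-D/def2-SVP//B3LYP-D3(BJ)/def2-SVP in the gas phase, in electronic energy, above the reactant at its lowest located minimum.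

Now the two sides of the step: what separates `O=[S@@](SC1CCCC1)C(F)(F)F` from `OSC(F)(F)F` and `S=C1CCCC1`? The optimised structures give a reaction energy of 5.0 kcal/mol at B3LYP-D3(BJ)/def2-SVP in the gas phase, in electronic energy, between the separate, relaxed molecules of the two sides. The first single point gives a reaction energy of 14.8 kcal/mol at PBE0-D3(BJ)/def2-TZVP//B3LYP-D3(BJ)/def2-SVP in the gas phase, in electronic energy, between the separate, relaxed molecules of the two sides. The second gives a reaction energy of 1.1 kcal/mol at ωB97X-D/def2-SVP//B3LYP-D3(BJ)/def2-SVP in the gas phase, in electronic energy, between the separate, relaxed molecules of the two sides.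

One question remains: how large is the shift in the barrier from the level of the geometries to each single point? In electronic energy in the gas phase, the change from B3LYP-D3(BJ)/def2-SVP to PBE0-D3(BJ)/def2-TZVP//B3LYP-D3(BJ)/def2-SVP raises the barrier, counted from the reactant at its lowest located minimum, by 9.2 kcal/mol. For the second single point, in electronic energy in the gas phase, the change from B3LYP-D3(BJ)/def2-SVP to ωB97X-D/def2-SVP//B3LYP-D3(BJ)/def2-SVP raises the barrier, counted from the reactant at its lowest located minimum, by 3.4 kcal/mol.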